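The bonds to be made and broken are read from the reaction as drawn: `Brc1ccc([C:10]([CH:7]=[C:8]=[O:3])=[O:5])cc1.CO[C:2]#[CH:9]>>CO[c:2]1[o:5][c:10](-c2ccc(Br)cc2)[cH:7][c:8](=[O:3])[cH:9]1`. The step drawn here, read from left to right, is a [4+2] cycloaddition of an alpha-oxoketene with an alkyne to a 4H-pyran-4-one. The new bonds are O5-C2 and C8-C9; no bond is gone from the product side, and the remaining changes are changes of bond order. One reactant, `[O:3]=[C:8]=[CH:7][C:10](=[O:5])c1ccc(Br)cc1`, carries a ketone and a ketene in one open chain. C10 is the ketone carbon, double-bonded to O5 and bearing a phenyl ring with bromine in the para position. C7, with one hydrogen, links C10 to the ketene carbon C8, which is double-bonded to both C7 and O3. The other reactant, `[CH:9]#[C:2]OC`, is methoxyacetylene: C2 bears the methoxy group through its oxygen, and C9, the terminal alkyne carbon, bears one hydrogen. The product, `CO[c:2]1[cH:9][c:8](=[O:3])[cH:7][c:10](-c2ccc(Br)cc2)[o:5]1`, is a six-membered ring of five carbons and one oxygen. O5, the ketone oxygen of the reactant, is the ring oxygen and stands between C2 and C10. C8, the ketene carbon of the reactant, is the ketone carbon of the product and stands between C7 and C9. O5-C10 drops to a single bond. C10-C7 rises to a double bond. C7-C8 drops to a single bond. C2-C9, the triple bond of the alkyne, is drawn as a double bond in the product. Electronic energies in the gas phase are used throughout; one set of geometries, optimised at B3LYP-D3(BJ)/def2-SVP, serves both levels; reaction energies are differences between the separate, relaxed molecules of the two sides. The reaction energy of this step is -75.8 kcal/mol at B3LYP-D3(BJ)/def2-SVP, -70.7 kcal/mol at ωB97M-V/def2-TZVP; that is a shift of +5.1 kcal/mol. Over 277 counted steps of this class, the median shift is +6.0 kcal/mol and eight of ten fall between +4.5 kcal/mol and +7.2 kcal/mol; this step, one of those counted, lies inside that span. With a further step of this class in hand, add 6.0 kcal/mol to the value at B3LYP-D3(BJ)/def2-SVP, and the result estimates its reaction energy at ωB97M-V/def2-TZVP, with a margin of 1.5 kcal/mol, as far as that span reaches from the median; the margin is on the shift between the two levels alone, not on how accurate either level is. This step by the rule: -75.8 kcal/mol plus 6.0 kcal/mol comes to -69.8 kcal/mol; at ωB97M-V/def2-TZVP the calculation gives -70.7 kcal/mol, 0.9 kcal/mol away, inside the margin.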